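How high is the barrier of this step? I turn to the drawing.

`[Pd+:2](<-[P:4](C)(c1ccccc1)C)(<-[OH:5][B-:3](O)([c:6]1ccc(F)cc1)O)[c:1]1ccc(cc1S(N1CCOCC1)(=O)=O)C(=O)Nc1ccc(cc1)F>>[Pd:2]([c:1]1c(S(=O)(=O)N2CCOCC2)cc(C(=O)Nc2ccc(cc2)F)cc1)(<-[OH:5][B:3](O)O)(<-[P:4](C)(C)c1ccccc1)[c:6]1ccc(cc1)F`

The source of the energies and structures is OrbMol v2 (a neural network potential). I start at Pd2, which carries a positive charge. It holds the aryl carbon C1. A sulfonyl group sits on the ring atom next to C1, and its sulfur carries a morpholine ring through nitrogen. An amide sits across the ring from C1, and its nitrogen carries a fluorophenyl ring. Then I read B3, which carries a negative charge. It holds O5, two further hydroxyl groups and C6 of another fluorophenyl ring. O5 is a hydroxyl group that gives its electrons to Pd2. In the end drawing, the ring on C6 has moved to Pd2, and B3 keeps its oxygens and stays attached through O5. What happens here is an aryl transfer from boron to palladium (a transmetalation). The phosphine is dimethylphenylphosphine, bound through P4. This is a single step of the cycle, from a complex treated as formed. At the start C6 is bound to B3 and already reaches the fourth site on Pd2.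

How far does the ring travel? Pd2-C6 measures 2.20 Å at the saddle, against 2.47 Å in the first minimum and 2.08 Å in the second minimum. C6-B3 runs from 1.65 Å in the first minimum to 2.00 Å in the transition state.

What happens at boron as the ring leaves? In the first minimum B3-O5 is 1.54 Å, at the saddle point 1.47 Å, in the second minimum 1.38 Å. The sum of the three oxygen-boron-oxygen angles at B3 reads 342° in the transition state, against 329° in the first minimum and 360° in the second minimum.

How do the groups on palladium arrange themselves? At the transition state the four atoms on Pd2 pair off, C6 across from P4 and O5 across from C1. The angle C6-Pd2-O5 reads 78° at the saddle, against 67° in the first minimum and 91° in the second minimum. Pd2-P4 passes from 2.23 Å in the first minimum to 2.30 Å in the transition state and to 2.36 Å in the second minimum.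

Now I turn to the energies. The potential was trained to match ωB97M-V/def2-TZVPD. The bond Pd2-C6 is completed, and C6-B3 is lost. Energies are gas-phase electronic energy, counted from the first minimum. I find a barrier of 13.7 kcal/mol. The path started from one starting conformer. The second minimum sits 2.7 kcal/mol below the first. I also note a barrier of 16.4 kcal/mol for the way back.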